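The structure `FC(F)(F)c1cc(cc(NC([NH:4][CH:7]2[CH2:1][CH2:6][N:5]([CH2:2][CH2:8]2)[CH2:3]C2CCN(C(=O)C(C)(C)C)CC2)=O)c1)C(F)(F)F` is read here from its tert-butyl end. The tert-butyl group sits on a carbonyl carbon, and that carbonyl forms an amide with the nitrogen of a first saturated ring. On the far side of this ring, a methylene carbon, C3, leads to N5, the nitrogen of a second saturated ring, and this second ring is the part that moves. No bond forms or breaks: this is a piperidine ring leaving its chair. Its atoms run C6-C1-C7-C8-C2-N5, with a bond from N5 back to C6. C1 and C8 flank C7, while C2 and C6 flank N5. Two ring positions carry substituents, and they face each other across the ring: N5 holds C3, and C7 holds N4. N4 is a nitrogen of a urea whose other nitrogen bears a benzene ring with trifluoromethyl groups at both meta positions. The first ring and the urea are carried along as substituents on the moving part. Both geometries and energies come from OrbMol v2, a neural network potential. The drawing leaves several matters open. Which way do N4 and C3 point in the starting chair? Does an axial group settle which of the ring's chairs lies lower? Into what shape does the ring fold? How far does the puckering go, and does the geometry at N5 alter on the way? How much energy does the folding take? In the chair, N4 on C7 is axial and C3 on N5 is equatorial. A chair with an axial group need not be the lower of the ring's two chairs. From the chair the ring moves to a twist-boat. The ring's puckering amplitude goes from 0.57 Å in the chair to 0.59 Å in the transition structure and to 0.80 Å in the twist-boat. The potential stands in for ωB97M-V with def2-TZVPD. In the chair the total of the bond angles around N5 is about 340°, at the saddle point 336°, in the twist-boat about 340°. Gas-phase electronic energy is meant, counted from the starting form. The motion demands a climb of 11.1 kcal/mol to the saddle point. The path started from one starting conformer. The second minimum sits 3.8 kcal/mol above the first. The twist-boat faces a barrier of 7.3 kcal/mol for the way back. This is the first leg of a ring inversion; the way on to the other chair was not computed.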